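`CC(C)[CH:2]=[C:1]=O.CC(C)[CH:8]=[O:3]`

Two bonds have to be made: C2-C8 and C1-O3. Nothing is cut outright. C2-C1 drops to a single bond, and C8-O3 drops to a single bond.

I read the partners. One is `CC(C)[CH:2]=[C:1]=O`. It carries an isopropyl group on C2, C2 is doubly bonded to C1, and C1 is doubly bonded to its own oxygen. The other is `CC(C)[CH:8]=[O:3]`. It carries an isopropyl group on C8, and C8 is doubly bonded to O3. So C2 meets C8, and C1 meets O3. The product `CC(C)[C@H:8]1[O:3][C:1](=O)[C@H:2]1C(C)C` has a four-membered ring of C1, O3, C8 and C2. C1 keeps its other oxygen as a carbonyl. C2 and C8 each end up with one hydrogen and one isopropyl group.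

Now I commit to a reference. The saddle point of this step and the minima on both sides were optimised at B3LYP-D3(BJ)/def2-SVP. Every other level here is a single point on those geometries. That leaves two open questions. What does each change of level do to the barrier? And how high is the barrier at each level? I fix the convention before any number: what follows is electronic energy at B3LYP-D3(BJ)/def2-SVP in the gas phase wherever nothing else is named, with each barrier counted from the separated molecules.

Shifts come next. I take the two levels that share one basis set, then the two that share one functional. I start with the pair on one basis set, and here going from B3LYP-D3(BJ)/def2-SVP to B3LYP/6-31G(d)//B3LYP-D3(BJ)/def2-SVP, in electronic energy in the gas phase, raises the barrier, counted from the separated molecules, by 4.4 kcal/mol. I stay on that basis set and change the functional: going from B3LYP-D3(BJ)/def2-SVP to M06-2X/6-31G(d)//B3LYP-D3(BJ)/def2-SVP, in electronic energy in the gas phase, raises the barrier, counted from the separated molecules, by 1.5 kcal/mol. Now I turn to the pair with one functional. For its member on the geometry's own basis set, going from B3LYP-D3(BJ)/def2-SVP to ωB97X-D/def2-SVP//B3LYP-D3(BJ)/def2-SVP, in electronic energy in the gas phase, raises the barrier, counted from the separated molecules, by 3.2 kcal/mol. I keep that functional and change the basis set: going from B3LYP-D3(BJ)/def2-SVP to ωB97X-D/def2-TZVP//B3LYP-D3(BJ)/def2-SVP, in electronic energy in the gas phase, raises the barrier, counted from the separated molecules, by 5.1 kcal/mol.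

Now the barriers themselves, with the geometry's own level at the head and the other four in the same order: the barrier in electronic energy above the separated molecules in the gas phase, always with the saddle point and the minima on both sides as optimised at B3LYP-D3(BJ)/def2-SVP, comes to 19.9 kcal/mol at B3LYP-D3(BJ)/def2-SVP, 24.3 kcal/mol at B3LYP/6-31G(d), 21.4 kcal/mol at M06-2X/6-31G(d), 23.1 kcal/mol at ωB97X-D/def2-SVP and 25.0 kcal/mol at ωB97X-D/def2-TZVP.

One question remains. What separates the two ends of the step, the reactants on one side and the closed ring on the other? I begin with a reaction energy in electronic energy between the separate, relaxed molecules of the two sides at B3LYP-D3(BJ)/def2-SVP in the gas phase that comes to -31.6 kcal/mol. The pair on one basis set opens with a reaction energy in electronic energy between the separate, relaxed molecules of the two sides at B3LYP/6-31G(d)//B3LYP-D3(BJ)/def2-SVP in the gas phase that comes to -25.8 kcal/mol. Its partner brings a reaction energy in electronic energy between the separate, relaxed molecules of the two sides at M06-2X/6-31G(d)//B3LYP-D3(BJ)/def2-SVP in the gas phase that comes to -36.5 kcal/mol. The pair with one functional opens with a reaction energy in electronic energy between the separate, relaxed molecules of the two sides at ωB97X-D/def2-SVP//B3LYP-D3(BJ)/def2-SVP in the gas phase that comes to -37.5 kcal/mol. I close the list with a reaction energy in electronic energy between the separate, relaxed molecules of the two sides at ωB97X-D/def2-TZVP//B3LYP-D3(BJ)/def2-SVP in the gas phase that comes to -31.9 kcal/mol.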